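`Br/[CH:7]=[CH:6]/[CH:9]=[CH2:5].CNC(=O)[CH:4]=[CH2:8]`

Bromine sits on C7, one terminus of the diene `[CH2:5]=[CH:9]/[CH:6]=[CH:7]/Br`, and C5 at the other terminus is a bare methylene end. On the other partner, C4 carries the group that varies and C8 is a bare methylene end. The diene is the same in all five members. Labelled, the methylcarbamoyl case reads `Br/[CH:7]=[CH:6]/[CH:9]=[CH2:5].CNC(=O)[CH:4]=[CH2:8]>>CNC(=O)[C@@H:4]1[CH2:5][CH:9]=[CH:6][C@H:7](Br)[CH2:8]1`.

Bond bookkeeping, the same for everyone: C5-C4 forms and C7-C8 forms. C9-C6 rises to a double bond. C5-C9 drops to a single bond, C6-C7 drops to a single bond, and C4-C8 drops to a single bond. The reacting atoms make a ring of six atoms at the transition state in every member. In the drawn product, bromine and the varied group stand on ring carbons with C8 between them.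

Every varied group is joined to C4 through a carbonyl carbon. The atom that really changes is the partner of that carbonyl carbon, two bonds out from C4. Three members have nitrogen there: the methylcarbamoyl member (`C=CC(=O)NC`) with one methyl group on it, the dimethylcarbamoyl member (`C=CC(=O)N(C)C`) with two, and the carbamoyl member (`C=CC(N)=O`) with none. The methoxycarbonyl member (`C=CC(=O)OC`) has oxygen in that place, and the formyl member (`C=CC=O`) has hydrogen.

From the structures alone, one would expect the ranking to hang on how strongly each group would pull electron density out of the C4-C8 double bond. The forecaster reasoned that nothing would feed into the carbonyl carbon of the formyl group, and that the formyl member should have the lowest barrier. The methoxycarbonyl member should come next, because the oxygen lone pair should blunt the pull of its carbonyl. Nitrogen was thought to be the stronger lone-pair donor, and the carbamoyl member should therefore stand above the methoxycarbonyl member. The forecaster judged that each methyl group on nitrogen would strengthen that donation, and that the methylcarbamoyl and then the dimethylcarbamoyl member would climb higher again. The forecaster argued that the dimethylcarbamoyl group would also weaken the conjugation that activates C4.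

Now the energies. For all of them, barriers are counted from the separated molecules; unless something else is named they are given in electronic energy, in the gas phase, at ωB97M-V/def2-TZVP//B3LYP-D3(BJ)/def2-SVP. The members are compared by their endo transition states, and the exo ones are left out.

The blind forecast that the barriers would rise in the order the formyl member, the methoxycarbonyl member, the carbamoyl member, the methylcarbamoyl member and the dimethylcarbamoyl member stays open: the calculation does not settle it: in rising order of the barrier in electronic energy above the separated molecules at ωB97M-V/def2-TZVP//B3LYP-D3(BJ)/def2-SVP in the gas phase: the dimethylcarbamoyl member, 16.9 kcal/mol, and the methoxycarbonyl member, 17.1 kcal/mol, and the formyl member, 17.4 kcal/mol, and the carbamoyl member, 17.6 kcal/mol, and the methylcarbamoyl member, 17.9 kcal/mol, about the same.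

Next to those five values I note a range of 1.1 kcal/mol between the lowest and the highest value of the barrier in electronic energy above the separated molecules at ωB97M-V/def2-TZVP//B3LYP-D3(BJ)/def2-SVP in the gas phase in the series.

Next quantity: the reaction energy, one member at a time. The calculation has a reaction energy for the methylcarbamoyl member of -48.2 kcal/mol in electronic energy between the separate, relaxed molecules of the two sides at ωB97M-V/def2-TZVP//B3LYP-D3(BJ)/def2-SVP in the gas phase. Beside it stands a reaction energy for the dimethylcarbamoyl member of -49.3 kcal/mol in electronic energy between the separate, relaxed molecules of the two sides at ωB97M-V/def2-TZVP//B3LYP-D3(BJ)/def2-SVP in the gas phase. Next comes a reaction energy for the formyl member of -46.8 kcal/mol in electronic energy between the separate, relaxed molecules of the two sides at ωB97M-V/def2-TZVP//B3LYP-D3(BJ)/def2-SVP in the gas phase. After that comes a reaction energy for the methoxycarbonyl member of -47.4 kcal/mol in electronic energy between the separate, relaxed molecules of the two sides at ωB97M-V/def2-TZVP//B3LYP-D3(BJ)/def2-SVP in the gas phase. I also write down a reaction energy for the carbamoyl member of -47.0 kcal/mol in electronic energy between the separate, relaxed molecules of the two sides at ωB97M-V/def2-TZVP//B3LYP-D3(BJ)/def2-SVP in the gas phase.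

Then the question of how evenly the two new bonds come on. Bond orders are Wiberg bond orders in the IAO basis, at B3LYP-D3(BJ)/def2-SVP.

In rising order of the synchronicity at the transition state: the formyl member, 0.76; the dimethylcarbamoyl member, 0.85, and the methoxycarbonyl member, 0.85, and the carbamoyl member, 0.88, and the methylcarbamoyl member, 0.88, about the same. The transition state is early in all five members.

In detail, C7-C8 is further along than C5-C4 at the transition state of the formyl member. Bond by bond, C7-C8 has made 42% of its change in bond order at the transition state of the formyl member, and C5-C4 has made 26% of its change in bond order. As a mean, the two forming bonds have made 34% of their change in bond order on average.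

Now one length per member. The optimised structures have C7-C8 at 2.17 Å at the transition state of the methylcarbamoyl member and C7-C8 at 2.14 Å at the transition state of the dimethylcarbamoyl member. Next to these go C7-C8 at 2.11 Å at the transition state of the formyl member, C7-C8 at 2.16 Å at the transition state of the methoxycarbonyl member and C7-C8 at 2.17 Å at the transition state of the carbamoyl member.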